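`CC(C)/[CH:9]=[N+:2](\C)[CH2-:8].C[C:3]#[CH:1]`

How do these two molecules become one ring, and how high is the barrier on the way?

Begin with the ring of atoms in which the bonds change: five atoms, C9, N2, C8, C3 and C1. Here is the reaction as drawn, with those atoms labelled: `CC(C)/[CH:9]=[N+:2](\C)[CH2-:8].C[C:3]#[CH:1]>>CC(C)[C@H:9]1[N:2](C)[CH2:8][C:3](C)=[CH:1]1`. The step drawn here, read from left to right, is a 1,3-dipolar cycloaddition of an azomethine ylide to an alkyne.

Read the left-hand molecule atom by atom. N2 carries a formal positive charge and a methyl group. It is double-bonded to C9, which holds one hydrogen and an isopropyl group, and single-bonded to C8, a methylene end with a formal negative charge. The other molecule is a three-carbon chain: C1 is a terminal carbon with one hydrogen, triple-bonded to C3, and C3 carries a methyl group.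

Now read the right-hand side. C9 is joined to C1 and C8 is joined to C3, so a ring closes. N2 stands in that ring, bonded to C9 and C8, and both formal charges are gone. Two bonds form, then: C9-C1 and C8-C3. C9-N2 drops to a single bond. C1-C3 is drawn triple on the left and double on the right, and that double bond stays in the ring. C9 is a stereocentre in the drawn product.

To follow the path, two conventions are needed. For the energies, unless something else is named, barriers are counted from the complex of the two partners and given in electronic energy, in the gas phase, at B3LYP-D3(BJ)/def2-SVP. For the bonds, bond orders are Wiberg bond orders in the IAO basis.

Take the two pairs of atoms that have to bond, C9 with C1 and C8 with C3. 1% into the stretch of the path in which the bonds change, the electronic energy at B3LYP-D3(BJ)/def2-SVP in the gas phase stands at 1.2 kcal/mol above the complex of the two partners; C9-C1 is 2.81 Å long (bond order 0.07), C8-C3 is 2.85 Å long (0.07).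

Where does the transition state lie? 23% of the stretch of the path in which the bonds change lies before the transition state.

How high is it? The calculation gives a barrier of 2.3 kcal/mol above the complex of the two partners, in electronic energy at B3LYP-D3(BJ)/def2-SVP in the gas phase. Beside it stands a barrier of 3.4 kcal/mol above the complex of the two partners, in electronic energy at ωB97M-V/def2-TZVP//B3LYP-D3(BJ)/def2-SVP in the gas phase.

How far have the two forming bonds come at the transition state? Early or late is judged here by the bond orders: on average the two forming bonds have come 17% of their way at the transition state (early under 40%, late over 60%), which makes it early; the place on the way, in per cent of the stretch, is a second measure. The path has a single stage.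

On the product side of the saddle point, look again at C9-C1 and C8-C3. 76% into the stretch of the path in which the bonds change, the electronic energy at B3LYP-D3(BJ)/def2-SVP in the gas phase stands at 36.1 kcal/mol below the complex of the two partners; C9-C1 is 2.04 Å long (bond order 0.76), C8-C3 is 1.76 Å long (0.85). At 76% of that stretch the path is not yet at its end: the energy there lies 41.9 kcal/mol above the minimum at the product end of the path. The step carries a reaction energy of -78.0 kcal/mol between the minima at the two ends of the path, in electronic energy at B3LYP-D3(BJ)/def2-SVP in the gas phase.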